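A student asks: when people quote the barrier of this step, which number do they mean, and how high is it?

Begin with the drawing: `COC(=O)c1cccc([C:5]#[N+:2][S-:4])c1.N#C[C:9]#[C:7]C#N>>COC(=O)c1cccc(-[c:5]2[n:2][s:4][c:7](C#N)[c:9]2C#N)c1`. C5 carries the aryl ring with its ester group, and C5 is joined to N2, which is joined to S4. C7 and C9 each carry a cyano group. Two bonds form, C5-C9 and S4-C7. The product holds a five-membered ring.

As drawn, from left to right, this step is a 1,3-dipolar cycloaddition of a nitrile sulfide to an alkyne.

The forecaster reasoned that the two cyano groups would lower the empty orbital of the alkyne. It thought the dipole would give electrons from its filled orbitals into that empty one across a small gap. A small gap should mean a low barrier. For the reaction energy, the forecaster reasoned that two strong new bonds and a fully aromatic ring would pay for the multiple bonds given up. It argued that the nitrile sulfide would start high in energy and push the step further toward the product. It judged that the adjacent cyano groups on the ring would offset a part of that.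

Now to your question. One saddle point can carry several numbers, all of them correct, and each depends on what is being counted. Fix the count first: what follows is electronic energy at ωB97M-V/def2-TZVP on geometries from B3LYP-D3(BJ)/def2-SVP in the gas phase wherever nothing else is named, with each barrier counted from the separated molecules. The calculation finds a barrier in electronic energy above the separated molecules at ωB97M-V/def2-TZVP//B3LYP-D3(BJ)/def2-SVP in the gas phase that comes to 3.4 kcal/mol. The blind forecast of 8.0 kcal/mol for the barrier in electronic energy above the separated molecules at ωB97M-V/def2-TZVP//B3LYP-D3(BJ)/def2-SVP in the gas phase came out 4.6 kcal/mol too high.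

Now go from one kind of energy to the next. Zero-point energy is the vibrational energy that a molecule keeps even at absolute zero. Including it gives a barrier in electronic energy with zero-point energy above the separated molecules at ωB97M-V/def2-TZVP//B3LYP-D3(BJ)/def2-SVP in the gas phase that comes to 3.6 kcal/mol. Enthalpy comes next, with a barrier in enthalpy above the separated molecules at ωB97M-V/def2-TZVP//B3LYP-D3(BJ)/def2-SVP in the gas phase that comes to 3.3 kcal/mol. Free energy then brings a barrier in free energy (harmonic, 1 atm) above the separated molecules at ωB97M-V/def2-TZVP//B3LYP-D3(BJ)/def2-SVP in the gas phase that comes to 14.5 kcal/mol. Changing the treatment of the low modes leads to a barrier in free energy (low modes after Grimme, 1 atm) above the separated molecules at ωB97M-V/def2-TZVP//B3LYP-D3(BJ)/def2-SVP in the gas phase that comes to 15.6 kcal/mol. The standard state is the last thing to vary. Harmonic modes there give a barrier in free energy (harmonic, 1 M) above the separated molecules at ωB97M-V/def2-TZVP//B3LYP-D3(BJ)/def2-SVP in the gas phase that comes to 12.6 kcal/mol. Low modes after Grimme give a barrier in free energy (low modes after Grimme, 1 M) above the separated molecules at ωB97M-V/def2-TZVP//B3LYP-D3(BJ)/def2-SVP in the gas phase that comes to 13.7 kcal/mol.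

Where the step leads is the last question. The step closes with a -88.5 kcal/mol reaction energy in electronic energy between the separate, relaxed molecules of the two sides at ωB97M-V/def2-TZVP//B3LYP-D3(BJ)/def2-SVP in the gas phase. The blind forecast of -66.0 kcal/mol for the reaction energy in electronic energy between the separate, relaxed molecules of the two sides at ωB97M-V/def2-TZVP//B3LYP-D3(BJ)/def2-SVP in the gas phase came out 22.5 kcal/mol too high. The path itself has a -83.0 kcal/mol reaction energy in electronic energy between the minima at the two ends of the path at ωB97M-V/def2-TZVP//B3LYP-D3(BJ)/def2-SVP in the gas phase. Its two minima also show a -69.3 kcal/mol reaction energy in electronic energy between the minima at the two ends of the path at B3LYP-D3(BJ)/def2-SVP in the gas phase.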